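We begin with the drawing, `c1c([C@@H](n2c3nc(S(=O)(C)=O)c[n:6]c3[nH]c2=O)C)cccc1.CNC([CH2:9][Cl:8])=O>>[C@H](c1ccccc1)(n1c(=O)[nH]c2c1nc(c[n+:6]2[CH2:9]C(=O)NC)S(=O)(C)=O)C.[Cl-:8]`, and with the groups around the reacting atoms. The substrate carries N6 in its ring. N6 is bonded to a ring carbon bearing hydrogen and to a fusion carbon that also bears the ring nitrogen with its hydrogen, and a methylsulfonyl group stands on the next ring carbon along. In the chloroacetamide, C9 is a methylene carbon between Cl8 and an amide carbonyl, and the amide nitrogen bears a methyl group. N6-C9 forms and C9-Cl8 breaks. The left side shows two neutral molecules, and the right side shows a cation with the positive charge on N6, beside chloride.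

The step is a substitution of halide by a pyridine-type ring nitrogen.

What would a forecaster make of this from the structures alone? The forecaster reasoned that N6 would be a poor nucleophile in an electron-poor ring with a withdrawing sulfonyl group. It reasoned that this would raise the barrier. The forecaster expected the amide carbonyl to activate C9 toward displacement. It thought that the ring hydrogen and the amide hydrogen could both reach the departing chloride. The forecaster argued that neutral partners giving a cation and an anion would mean a late transition state. It expected C9-Cl8 to be well stretched there. It expected N6-C9 to be fairly short, though the weak nucleophile should keep it clearly longer than a finished bond.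

Now the transition state itself. The computed structure shows an N6-C9 distance of 1.91 Å and C9-Cl8 at 2.36 Å at the transition state, with N6-C9-Cl8 at 172° at the saddle point. For scale, the calculation finds C9-Cl8 at 1.78 Å at the reactant end and N6-C9 measuring 1.48 Å at the path's product end. For the forming bond, the blind forecast of 1.97 Å for N6-C9 at the transition state ended up 0.06 Å too long. The forecast of 2.35 Å for C9-Cl8 ended up 0.01 Å too short.

Next comes the bonding in that same structure. GFN2-xTB provided both the charges and the Wiberg bond orders. We read an N6-C9 bond order of 0.40 at the saddle point and a C9-Cl8 bond order of 0.46. Which partner gives electrons? The substrate has given up charge at the transition state, and the chloroacetamide has taken up charge at the saddle point.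

How high is the climb? Behind both geometries and energies stands OrbMol v2, which is a neural network potential. The zero is the complex of the two partners, with gas-phase electronic energy, if nothing else is said. The calculation arrives at a 39.3 kcal/mol barrier. The blind forecast of 30.0 kcal/mol for the barrier lay 9.3 kcal/mol too low. The barrier rests on one initial conformer. The potential was fitted to ωB97M-V in def2-TZVPD.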